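In `COC(=O)c1ccc([C@H:3]2[CH2:8][C:6](OC)=[N:4]2)cc1>>COC(=O)c1ccc(/[CH:3]=[N:4]/[C:6](OC)=[CH2:8])cc1` one bond has to be broken, C8-C3, and no bond has to be made between atoms that start unjoined; the remaining changes are changes of order along bonds that stand on both sides. The left-hand structure is best read atom by atom. It holds a four-membered ring of C3, C8, C6 and N4. C3 carries a hydrogen and an aryl ring, and that aryl ring has a methyl ester group at the position opposite to C3. C8 is a methylene group. C6 carries a methoxy group and is doubly bonded to N4, and N4 closes the ring through a single bond to C3. The ring therefore contains one double bond, and C3 is the one stereocentre as drawn.

Once C8-C3 breaks, the ring is gone and C8 and C3 each have an open valence. C8 settles its valence as C8-C6 rises to a double bond. C6 keeps four bonds only if C6-N4 drops to a single bond. N4 then has a valence to place, and N4-C3 rises to a double bond, which also settles the open valence at C3. In terms of electrons, two pairs shift: the pair of C8-C3 goes to C8-C6, and the pi pair of C6-N4 goes to N4-C3.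

The right-hand structure is the result: an open chain running from the methylene end at C8 through C6 and N4 to C3, with a double, a single and a double bond in turn. The methoxy group stays on C6, and C3 keeps its hydrogen and its aryl ring, so C3 is no longer a stereocentre. No hydrogen changes place, neither side carries a formal charge, and the step is an isomerisation. How high is the barrier to this ring opening?

Each number in a solvent rests on single points at the gas-phase geometries, in electronic energy at B3LYP-D3(BJ)/def2-SVP, and is set against the gas phase; the barrier is counted from the minimum at the reactant end of the path; up to 0.5 kcal/mol counts as about the same. For this ring opening the calculation finds a barrier of 28.9 kcal/mol in the gas phase. In acetonitrile the conductor-like model raises the barrier by 1.0 kcal/mol and SMD raises it by 1.8 kcal/mol. In toluene the conductor-like model raises the barrier by 0.5 kcal/mol and SMD raises it by 1.2 kcal/mol: the first counts as about the same as in the gas phase. In the conductor-like model the barrier comes out about the same in acetonitrile and in toluene: 0.5 kcal/mol apart. By charge is meant the IAO charge. The labelled atoms are C3, which bears the aryl ring, C8, the methylene carbon, C6, which bears the methoxy group, and N4, the nitrogen; at them C8-C3 breaks, C8-C6 rises to a double bond, N4-C3 rises to a double bond and C6-N4 drops to a single bond. Signs aside, the labelled atoms bear about as much charge at the transition state as at the reactant end of the path. In every 100 steps computed alike whose labelled atoms bear about as much charge, signs aside, at the transition state, acetonitrile in the conductor-like model lowers the barrier in 46, raises it in 18 and leaves it about the same in 36: this step belongs to the 18 with the higher barrier; in SMD acetonitrile raises this step's barrier.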